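`C[C@H:3]1[CH:1]=[C:7](c2ccccc2Cl)[CH2:2][C:6]1=[O:5]`

The question is which bonds change in this step and how high its barrier stands. C3 carries a methyl group and one hydrogen, C2 carries two hydrogens, and both are bonded to the carbonyl carbon C6 in `C[C@H:3]1[CH:1]=[C:7](c2ccccc2Cl)[CH2:2][C:6]1=[O:5]>>C/[CH:3]=[CH:1]\[C:7](c1ccccc1Cl)=[CH2:2].[C-:6]#[O+:5]`. The step drawn here, read from left to right, is a cheletropic loss of carbon monoxide from a cyclic ketone to a diene. The reactant `C[C@H:3]1[CH:1]=[C:7](c2ccccc2Cl)[CH2:2][C:6]1=[O:5]` is a five-membered ring of C3, C1, C7, C2 and C6, with O5 double-bonded to C6 and a double bond between C1 and C7. C7 carries an ortho-chlorophenyl group and C1 one hydrogen. Two bonds break, C3-C6 and C2-C6. They leave C6 and O5 as carbon monoxide, `[C-:6]#[O+:5]`, with C6-O5 drawn triple, a formal negative charge on C6 and a formal positive charge on O5. C1-C7 drops to a single bond. C3-C1 rises to a double bond, with the methyl group and C7 drawn cis across it. C7-C2 rises to a double bond, with C2 as a methylene end. The four carbons C3, C1, C7 and C2 make up the diene `C=C(/C=C\C)c1ccccc1Cl`. Nothing was optimised in a solvent model: the gas-phase geometries are kept, and the energy in such a model is computed on them as they are; barriers are told in electronic energy, at B3LYP-D3(BJ)/def2-SVP; a barrier is counted from the reactant at its lowest located minimum. The barrier of this step is 57.2 kcal/mol in the gas phase, 58.1 kcal/mol in a conductor-like polarizable continuum model of toluene: a change of +0.9 kcal/mol. Taking the 453 counted steps of the class together, the shift of the barrier has +1.1 kcal/mol as its median and +0.6 kcal/mol to +1.4 kcal/mol as the span of eight in ten; this step, itself counted, lies within that span. For a further step that belongs to this class, its barrier in the gas phase plus 1.1 kcal/mol stands for the one in the conductor-like model of toluene, plus or minus 0.5 kcal/mol (so far does the span reach from its median); that margin is on the change of medium alone. Taking this step as the case, 57.2 kcal/mol plus 1.1 kcal/mol is 58.3 kcal/mol, while the conductor-like model of toluene gives 58.1 kcal/mol; the gap, 0.2 kcal/mol, lies inside the margin; without the 1.1 kcal/mol of the rule the gap is 0.9 kcal/mol.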